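Let us start with the bonds that have to be made and broken, and for that you need the reaction as drawn: `O=[S@:2]1[O:8][CH2:5][CH:3]=[CH:7][C@H:4]1c1ncco1>>O=[S:2]=[O:8].c1coc(/[CH:4]=[CH:7]/[CH:3]=[CH2:5])n1`. As drawn, from left to right, this step is a retro-hetero-Diels-Alder loss of sulfur dioxide from a sultine to a diene. What is the reactant? It is a six-membered ring of S2, O8, C5, C3, C7 and C4, with a double bond between C3 and C7. S2 carries a further oxygen atom outside the ring, double-bonded to it, and is a stereocentre. C5 is a methylene group between O8 and C3. C4, also a stereocentre, bears one hydrogen and an oxazole ring, attached through the oxazole carbon that lies between its nitrogen and its oxygen. Which bonds go? C4-S2 breaks and C5-O8 breaks, and no bond forms between atoms that were apart. What is new in the products? C7-C3 drops to a single bond, while C4-C7 and C3-C5 each rise to a double bond, the first of these drawn trans. O8-S2 rises to a double bond, and S2 departs with its two oxygens as sulfur dioxide. C4 now bears the oxazole ring on the diene, and C5 is a terminal methylene.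

One level throughout, B3LYP-D3(BJ)/def2-SVP, geometries and harmonic frequencies included; 298.15 K, an ideal gas at 1 atm; in this class one molecule passes through the saddle point; each barrier is taken from the reactant at its lowest located minimum. From electronic to Gibbs free energy a barrier adds three changes: zero-point energy, thermal enthalpy, and entropy times minus the temperature. This step's barrier: 15.6 kcal/mol in electronic energy, 13.8 kcal/mol in free energy; the correction is -1.8 kcal/mol. -0.3 kcal/mol is the entropy term by itself: translation and nearly all rotation of the single molecule carry through to the saddle point unchanged. 324 steps counted for the class: a median correction of -1.9 kcal/mol, four in five between -2.3 kcal/mol and -1.2 kcal/mol; this step's correction lies inside that range. On a further step of the class take 1.9 kcal/mol off the electronic barrier and keep a margin of 0.7 kcal/mol: that held in at least four of five counted steps. 15.6 kcal/mol less 1.9 kcal/mol leaves 13.7 kcal/mol; computed: 13.8 kcal/mol; the gap, 0.1 kcal/mol, lies inside the margin.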